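`C[Se:2]c1c(F)c(F)c(F)c(F)c1F.C[C:7](=[O:5])[O:8][OH:4]`

A methyl group and a pentafluorophenyl ring sit on the reacting selenium atom Se2 in the step `C[Se:2]c1c(F)c(F)c(F)c(F)c1F.C[C:7](=[O:5])[O:8][OH:4]>>C[Se@:2](c1c(F)c(F)c(F)c(F)c1F)=[O:4].C[C:7]([OH:5])=[O:8]`. The step drawn here, read from left to right, is an oxidation of a selenide to the selenoxide by a peracid. That ring has six carbon atoms, and five of them carry a fluorine atom. The partner on the left is peracetic acid, `C[C:7](=[O:5])[O:8][OH:4]`: C7 bears a methyl group, O5 is doubly bonded to C7, and O8 links C7 to O4, which carries H4. O4 is the terminal oxygen of that chain, and O8 is the inner one. On the right stand the selenoxide `C[Se@@:2](=[O:4])c1c(F)c(F)c(F)c(F)c1F` and acetic acid `C[C:7](=[O:8])[OH:5]`. All four molecules are drawn without formal charges. O4 passes from O8 to Se2: Se2-O4 forms and O4-O8 breaks. H4 passes from O4 to O5: H4-O5 forms and O4-H4 breaks. The new Se2-O4 bond is drawn as a double bond. Se2, joined to two carbon atoms on the left, has O4 as a third neighbour on the right and is drawn there as a stereocentre. O8-C7 rises to a double bond and C7-O5 drops to a single bond. On the right, O8 is a terminal oxygen, and O5 is a hydroxyl oxygen carrying the former H4. The energies are electronic, in the gas phase; a reaction energy is the difference between the separate, relaxed molecules of the two sides; both levels are run on one set of geometries, from B3LYP-D3(BJ)/def2-SVP. This step's reaction energy reads -19.6 kcal/mol at B3LYP-D3(BJ)/def2-SVP and -24.7 kcal/mol at ωB97M-V/def2-TZVP: a shift of -5.1 kcal/mol. Within the class, over 47 counted steps, the shift has its median at -5.1 kcal/mol; -6.0 kcal/mol to -3.7 kcal/mol holds eight of ten; this step is among those counted and lies inside that span. On a further step of the class, the reaction energy at ωB97M-V/def2-TZVP is estimated as the one at B3LYP-D3(BJ)/def2-SVP less 5.1 kcal/mol, allowing 1.4 kcal/mol, that span's farthest reach from its median; what the margin covers is the shift's spread among the counted steps, not the error of either level. On this step -19.6 kcal/mol less 5.1 kcal/mol gives -24.7 kcal/mol, which is the value computed at ωB97M-V/def2-TZVP to the tenth; the rule aside, 5.1 kcal/mol separates the value at B3LYP-D3(BJ)/def2-SVP from the value at ωB97M-V/def2-TZVP.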